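Take `[CH2:9]=[S+:6][O-:3].c1coc([C:2]2=[CH:7]CCC2)n1>>c1coc([C@:2]23CCC[C@H:7]2[O:3][S:6][CH2:9]3)n1`, and start with the bonds to be made: C9-C2 and O3-C7 form. As drawn, from left to right, this step is a 1,3-dipolar cycloaddition of a sulfine (a thiocarbonyl oxide) to an alkene. Does any bond have to break? No: no atom leaves its partner here. C9-S6 drops to a single bond, and C2-C7 drops to a single bond. What are you given at the sulfur end? In `[CH2:9]=[S+:6][O-:3]`, C9 is a methylene end double-bonded to S6; S6 carries a formal positive charge, and O3, attached to S6, a formal negative one. And the partner? In `[CH:7]1=[C:2](c2ncco2)CCC1`, C2 and C7 are the two alkene carbons of a five-membered carbocycle. C2 carries an oxazole ring, joined through the ring carbon between oxygen and nitrogen, and C7 carries one hydrogen. Now read the product, `c1coc([C@:2]23CCC[C@H:7]2[O:3][S:6][CH2:9]3)n1`: a five-membered ring runs through O3, S6, C9, C2 and C7, and it shares C2-C7 with the carbocycle. C2 is bonded to C9, C7, the oxazole carbon and a ring methylene, with no hydrogen on it. The formal charges are gone, and C2 and C7 are both drawn as stereocentres.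

A barrier is counted from the separated molecules; a solvent model enters by single points alone, on the geometries optimised in the gas phase; the barriers told here are electronic energies, all at B3LYP-D3(BJ)/def2-SVP. The barrier of this step is 9.5 kcal/mol in the gas phase, 10.7 kcal/mol in a conductor-like polarizable continuum model of toluene, and the shift is +1.2 kcal/mol. Taking the 492 counted steps of the class together, the same change of medium shifts the barrier by +1.3 kcal/mol in the median, and by +0.7 kcal/mol to +1.9 kcal/mol in eight of ten; this step, itself not counted, lies within that span. As for a further step of this class, the estimate of the barrier in the conductor-like model of toluene is the value in the gas phase plus 1.3 kcal/mol, the margin being 0.6 kcal/mol, the span's greatest distance from the median; the margin speaks of the shift alone and leaves open whether the continuum model is right. With this step's own numbers the rule reads 9.5 kcal/mol plus 1.3 kcal/mol, or 10.8 kcal/mol, beside 10.7 kcal/mol computed in the conductor-like model of toluene, a distance of 0.1 kcal/mol, inside the margin; the barrier in the gas phase, left as it is, lies 1.2 kcal/mol from the value computed in the conductor-like model of toluene. A basis as small as def2-SVP describes oxidised sulfur poorly. For steps of this kind the more reliable ωB97M-V/def2-TZVP puts the gas-phase barrier about 12 kcal/mol higher than B3LYP-D3(BJ)/def2-SVP does, which would make it about 22 kcal/mol for this step.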